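Look at what sits on the ring in the reaction as drawn: `CC[n:4]1[n:6][c:2](-c2ccc(C(=O)OC)cc2)[o:5][c:7]1=O>>CC[N-:4][N+:6]#[C:2]c1ccc(C(=O)OC)cc1.O=[C:7]=[O:5]`. The reactant is a five-membered ring. You find an ethyl group on N4 and a benzene ring on C2, and that benzene ring carries a methyl ester group opposite its link to C2. N6 sits between N4 and C2, and O5 sits between C2 and C7. C7 carries a carbonyl oxygen outside the ring and is bound to N4 and O5. On the right you see carbon dioxide, built from C7, O5 and that carbonyl oxygen, and an open chain in which N4 bears a negative charge, N6 bears a positive charge and N6 is triply bound to C2. The step drawn here, read from left to right, is a loss of carbon dioxide from a 1,3,4-oxadiazol-2(3H)-one to a nitrile imine.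

Which bonds must go? Two ring bonds break, C2-O5 and N4-C7.

What would you guess from these structures alone? The forecaster judged N4-C7 to be an amide-like bond that would resist stretching. It reasoned that C2 would gain triple-bond character with N6 as C2-O5 stretched. The aryl ring on C2 should stabilise the positive charge building on the nitrogen pair. The forecaster expected C2-O5 to lengthen first, with N4-C7 following in the same transition state. It expected a single saddle and a path in one stage. It expected that saddle to be central on the way. The forecaster reasoned that this ring would need considerable heating to lose carbon dioxide, and it judged the height of the barrier from that.

Now to the calculation. The level is B3LYP-D3(BJ)/def2-SVP in the gas phase and the energies are given in electronic energy, unless something else is named; a barrier is counted from the minimum at the reactant end of the path. The bond orders are of Wiberg's kind, in the IAO basis.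

Put your eye on C2-O5 and N4-C7: at 1% of the stretch of the path in which the bonds change the electronic energy at B3LYP-D3(BJ)/def2-SVP in the gas phase is 13.8 kcal/mol above the minimum at the reactant end of the path, with C2-O5 at 1.50 Å (bond order 0.96), N4-C7 at 1.38 Å (1.11).

Do these two bonds change together or one after the other? The blind forecast that C2-O5 would change before N4-C7 along the path holds: along the path C2-O5 changes before N4-C7. C2-O5 is half changed at 28% of the stretch of the path in which the bonds change, and N4-C7 is half changed at 57% of that stretch. Turning to the shape of the path, the blind forecast that the path would run in one stage holds: along the path the bonds change in one stage.

Where does the transition state lie? The transition state lies at 55% of the stretch of the path in which the bonds change. At the transition state, C2-O5 is further along than N4-C7. The blind forecast that the transition state would be central does not hold: the two breaking bonds have made 68% of their change in bond order at the transition state, on average: by that measure (under 40% early, over 60% late) it is late; where it lies on the way, in per cent of the stretch, is another measure.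

How high does the path go? The calculation gives a barrier of 61.3 kcal/mol in electronic energy above the minimum at the reactant end of the path at ωB97M-V/def2-TZVP//B3LYP-D3(BJ)/def2-SVP in the gas phase, next to a barrier of 54.9 kcal/mol in electronic energy above the minimum at the reactant end of the path at B3LYP-D3(BJ)/def2-SVP in the gas phase. The blind forecast of 38.0 kcal/mol for the barrier in electronic energy above the minimum at the reactant end of the path at B3LYP-D3(BJ)/def2-SVP in the gas phase came out 16.9 kcal/mol too low.

Come back to C2-O5 and N4-C7 at a second point: at 76% of the stretch of the path in which the bonds change the electronic energy at B3LYP-D3(BJ)/def2-SVP in the gas phase is 52.7 kcal/mol above the minimum at the reactant end of the path, with C2-O5 at 2.73 Å (bond order 0.03), N4-C7 at 1.92 Å (0.34). The point at 76% of that stretch is not the path's end: its energy stands 10.2 kcal/mol above the minimum at the product end of the path. The step has a 42.5 kcal/mol reaction energy in electronic energy between the minima at the two ends of the path at B3LYP-D3(BJ)/def2-SVP in the gas phase.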